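`O=[c:9]1[o:2][n:5][c:4](-[c:6]2cccc(-c3ccncc3)c2)[o:7]1`

The bonds to be made and broken, C6-N5 on the one hand and C6-C4, N5-O2 and C9-O7 on the other, can all be read from the drawn reaction, `O=[c:9]1[o:2][n:5][c:4](-[c:6]2cccc(-c3ccncc3)c2)[o:7]1>>O=[C:9]=[O:2].c1cc(-c2ccncc2)c[c:6]([N:5]=[C:4]=[O:7])c1`. The step drawn here, read from left to right, is a loss of carbon dioxide from a dioxazolone to an isocyanate (the Lossen type).

The starting material is one molecule built on a five-membered ring of C9, O2, N5, C4 and O7. Going round that ring, O2 is bonded to N5, N5 to C4, C4 to O7, O7 to C9, and C9 back to O2. C9 also carries a carbonyl oxygen outside the ring, one with no label, so this carbon has three oxygens around it. C4 stands between N5 and O7 and bears the aryl group through C6. That aryl group is a benzene ring with a pyridine ring meta to C6, joined through the pyridine carbon opposite its nitrogen. The pyridine ring and the rest of the benzene ring stay as drawn.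

One molecule gives two. N5-O2 breaks and C9-O7 breaks, and that opens the ring in two places. The piece holding C9, O2 and the unlabelled oxygen is carbon dioxide, where O2-C9 rises to a double bond. C6-C4 breaks and C6-N5 forms, so the aryl group now stands on nitrogen. C4-O7 rises to a double bond, and C4 now bears only N5 and O7, the carbon of the isocyanate.

Barriers from the reactant at its lowest located minimum, in electronic energy, in the gas phase, on geometries optimised at B3LYP-D3(BJ)/def2-SVP. This step's barrier reads 42.3 kcal/mol at B3LYP-D3(BJ)/def2-SVP and 37.9 kcal/mol at B3LYP-D3(BJ)/def2-TZVP, a move by -4.4 kcal/mol. Over 132 steps of the class, computed alike, that change has a median of -3.9 kcal/mol; its middle eight tenths run from -4.5 kcal/mol to -3.1 kcal/mol: this step lies inside that span. For a next step of this class computed alike: add the class's median to the barrier at B3LYP-D3(BJ)/def2-SVP and allow for 0.8 kcal/mol: so near the sum came to the barrier at B3LYP-D3(BJ)/def2-TZVP in eight of ten or more of these steps. On this step itself 42.3 kcal/mol with the median added gives 38.4 kcal/mol, 0.5 kcal/mol from the 37.9 kcal/mol at B3LYP-D3(BJ)/def2-TZVP: within that allowance. B3LYP-D3(BJ)/def2-TZVP puts this step's barrier too low: on the same geometries ωB97M-V/def2-TZVP gives 45.0 kcal/mol.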